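`O=[c:8]1[o:1][n:4][c:5](-[c:7]2ccccc2Cc2ccccc2)[o:3]1`

Look at the ring before anything moves, and count five atoms: C8, O1, N4, C5 and O3. C8 sits between the two ring oxygens and carries a third oxygen outside the ring. N4 is bonded to O1 on one side and to C5 on the other. C5 carries an aryl ring through C7, and the carbon next to C7 bears a benzyl group.

Here is the reaction as drawn: `O=[c:8]1[o:1][n:4][c:5](-[c:7]2ccccc2Cc2ccccc2)[o:3]1>>O=[C:8]=[O:1].c1ccc(Cc2cccc[c:7]2[N:4]=[C:5]=[O:3])cc1`.

As drawn, from left to right, this step is a loss of carbon dioxide from a dioxazolone to an isocyanate (the Lossen type).

What has to change? C7-C5 breaks, N4-O1 breaks, C8-O3 breaks and C7-N4 forms. The aryl group therefore ends up on N4, while C8 leaves with O1 and its outer oxygen as carbon dioxide.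

How high should the climb be, judging from the structures alone? The forecaster expected the weak nitrogen-oxygen bond to yield first and pull the rest of the ring apart. It reasoned that this bond would have to break substantially before the aryl shift could relieve the electron deficiency at nitrogen. The forecaster judged that this cost would set the height of the barrier. And the overall change? The forecaster argued that two strong cumulated bonds at C8 should supply a large push, and that the products should lie steeply below a ring with a weak nitrogen-oxygen bond.

Now to the calculation. Throughout, the level is ωB97M-V/def2-TZVP//B3LYP-D3(BJ)/def2-SVP in the gas phase and the energies are given in electronic energy, unless something else is named; a barrier is counted from the reactant at its lowest located minimum.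

For the saddle point, the calculation gives a barrier in electronic energy above the reactant at its lowest located minimum at ωB97M-V/def2-TZVP//B3LYP-D3(BJ)/def2-SVP in the gas phase that comes to 42.7 kcal/mol.

The blind forecast of 33.0 kcal/mol for the barrier in electronic energy above the reactant at its lowest located minimum at ωB97M-V/def2-TZVP//B3LYP-D3(BJ)/def2-SVP in the gas phase lies 9.7 kcal/mol under the calculated value.

Is that the only number you can call the barrier? Walk through the kinds of energy. Next in line stands a barrier in electronic energy with zero-point energy above the reactant at its lowest located minimum at ωB97M-V/def2-TZVP//B3LYP-D3(BJ)/def2-SVP in the gas phase that comes to 39.6 kcal/mol. Then you meet a barrier in enthalpy above the reactant at its lowest located minimum at ωB97M-V/def2-TZVP//B3LYP-D3(BJ)/def2-SVP in the gas phase that comes to 40.2 kcal/mol.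

The free energy of activation is the difference in Gibbs free energy between the transition state and the reactant, the quantity on which the rate of a step depends.

Its first version is a barrier in free energy (harmonic, 1 atm) above the reactant at its lowest located minimum at ωB97M-V/def2-TZVP//B3LYP-D3(BJ)/def2-SVP in the gas phase that comes to 39.4 kcal/mol. Treat the low modes differently and you read a barrier in free energy (low modes after Grimme, 1 atm) above the reactant at its lowest located minimum at ωB97M-V/def2-TZVP//B3LYP-D3(BJ)/def2-SVP in the gas phase that comes to 39.1 kcal/mol. Change the standard state and you have a barrier in free energy (harmonic, 1 M) above the reactant at its lowest located minimum at ωB97M-V/def2-TZVP//B3LYP-D3(BJ)/def2-SVP in the gas phase that comes to 39.4 kcal/mol. Make both changes and you arrive at a barrier in free energy (low modes after Grimme, 1 M) above the reactant at its lowest located minimum at ωB97M-V/def2-TZVP//B3LYP-D3(BJ)/def2-SVP in the gas phase that comes to 39.1 kcal/mol.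

From where do you count? The path has a starting point of its own, and from there you find a barrier in electronic energy above the minimum at the reactant end of the path at ωB97M-V/def2-TZVP//B3LYP-D3(BJ)/def2-SVP in the gas phase that comes to 42.0 kcal/mol.

Where does the step lead?

The path ends with a reaction energy in electronic energy between the minima at the two ends of the path at ωB97M-V/def2-TZVP//B3LYP-D3(BJ)/def2-SVP in the gas phase that comes to -43.5 kcal/mol.

The geometry method reports a reaction energy in electronic energy between the minima at the two ends of the path at B3LYP-D3(BJ)/def2-SVP in the gas phase that comes to -48.9 kcal/mol.

The two sides show a reaction energy in electronic energy between the separate, relaxed molecules of the two sides at ωB97M-V/def2-TZVP//B3LYP-D3(BJ)/def2-SVP in the gas phase that comes to -38.9 kcal/mol.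

The blind forecast of -65.0 kcal/mol for the reaction energy in electronic energy between the separate, relaxed molecules of the two sides at ωB97M-V/def2-TZVP//B3LYP-D3(BJ)/def2-SVP in the gas phase lies 26.1 kcal/mol under the calculated value.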